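`CC(C)[CH2:1][C@H:5](C)[O:3][CH:9]=[O:2]>>CC(C)/[CH:1]=[CH:5]/C.[O:3]=[CH:9][OH:2]`

`CO[CH2:1][C@@H:5](C)[O:3][CH:9]=[O:2]>>CO/[CH:1]=[CH:5]/C.[O:3]=[CH:9][OH:2]`

Read from left to right, both reactions drawn here are of one class: each is an ester pyrolysis (syn elimination of an acid from a carboxylic or carbonic ester).

Both reactions start from a formate ester of a secondary alcohol carbon: C5 carries a methyl group and O3, O3 links C5 to the formyl carbon C9, and O2 is the carbonyl oxygen on C9. In both, the H1-O2 bond forms, while H1-C1 and C5-O3 break. In the same step C1-C5 rises to a double bond, O3-C9 rises to a double bond and C9-O2 drops to a single bond. At the transition state the reacting atoms form a ring of six atoms. The one changed group stands on C5, an atom that loses a bond, and its first carbon is C1, itself a reacting atom. In the isobutyl member C1 bears an isopropyl group; in the methoxymethyl member it bears a methoxy group. Both reactions release formic acid. The isobutyl member also gives an alkene with the isopropyl group on C1, and the methoxymethyl member an enol ether with the methoxy oxygen on C1.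

The level B3LYP-D3(BJ)/def2-SVP and the gas phase apply to every barrier here; both members' barriers are counted from the reactant at its lowest located minimum; one set of geometries, from B3LYP-D3(BJ)/def2-SVP, serves both kinds of energy, and the harmonic frequencies come from there too; a gap is called only where it is larger than 1.0 kcal/mol; for the free energies every molecule counts as an ideal gas at 1 atm and 298.15 K. In electronic energy the barrier is 45.2 kcal/mol for the isobutyl member and 47.4 kcal/mol for the methoxymethyl member: the isobutyl member has the lower barrier, by 2.2 kcal/mol. In free energy one finds a barrier of 40.2 kcal/mol for the isobutyl member and of 42.3 kcal/mol for the methoxymethyl member: the two lie 2.1 kcal/mol apart, and the isobutyl member has the lower barrier. The isobutyl member's barrier moves by -5.0 kcal/mol from electronic energy to free energy, the methoxymethyl member's by -5.1 kcal/mol; with its sign, as the methoxymethyl member's barrier less the isobutyl member's, the gap reads +2.2 kcal/mol and then +2.1 kcal/mol: a move of 0.1 kcal/mol. With 195 pairs of 216 reactions of this class counted, the sizes of the moves have these medians: 4.7 kcal/mol for a barrier, 0.5 kcal/mol for a gap; for eight of ten gaps the move is 1.1 kcal/mol or less; counted over the 136 pairs whose gap is called in electronic energy: the same order in free energy in 125, the other order in none, too close to call in 11; this pair is one of those counted. As for a further pair of this class, carry the gap over from electronic energy to free energy unchanged and allow 1.1 kcal/mol, which covers eight cases of ten; the barriers themselves move at least twice as far: 4.7 kcal/mol in the median against 0.5 kcal/mol; what is counted is what the change of the kind of energy does to a pair's gap, not the error of the harmonic treatment. With 0.1 kcal/mol, the move of this pair's gap lies within the allowance of 1.1 kcal/mol; and the order stands: the lower barrier is the isobutyl member's in electronic energy and in free energy.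

How often such an estimate holds was counted on some computed cases of the class; for further cases it may hold less often.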